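How high is the barrier when one small molecule has to put its sulfur on one carbon of a triple bond and its hydrogen on the other? The drawn step is `CC(C)(c1ccccc1)[C:7]#[CH:3].C[S:9][OH:1]>>CC(C)(c1ccccc1)[C:7](=[CH2:3])[S@@:9](C)=[O:1]`. As drawn, from left to right, this step is a syn addition of a sulfenic acid to an alkyne over five centres, giving the vinyl sulfoxide. Partner A is `[CH:3]#[C:7]C(C)(C)c1ccccc1`, which bears C3 and C7, and partner B is `C[S:9][OH:1]`, which bears O1, H1 and S9.

Start with the structures. In partner A, C7 is the inner alkyne carbon, joined to a carbon that carries two methyl groups and a phenyl ring. C3 is the end of the alkyne and carries its own hydrogen. In partner B, S9 carries a methyl group and O1, and O1 carries H1. On the right of the arrow, the former H1 sits on C3, now a methylene end, and S9 sits on C7 with its methyl group and O1 still attached. Two bonds form, C3-H1 and C7-S9, and one breaks, O1-H1. The link between C3 and C7 is drawn triple on the left and double on the right, and the link between O1 and S9 goes from single to double. This leaves plain questions. Do the hydrogen and the sulfur arrive in one move, or one after the other? How much of the triple bond is left at the top? Which way do electrons go?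

The saddle point shows C3-H1 at 1.46 Å and C7-S9 at 2.37 Å and O1-H1 at 1.15 Å at the transition state. For scale, the path opens with O1-H1 at 0.98 Å at the reactant end of the path. It closes with C3-H1 at 1.10 Å at the product end of the path and C7-S9 at 1.86 Å.

How far has each bond come? By bond order is meant the Wiberg bond order in the IAO basis, by charge the IAO charge, at B3LYP-D3(BJ)/def2-SVP. C3-H1 stands at 37% of its change in bond order at the transition state, C7-S9 stands at 46% of its change in bond order, and O1-H1 stands at 38% of its change in bond order. The alkyne unit at that point has a C3-C7 bond order of 2.35. Does the hydrogen leave oxygen and land on carbon as one motion? Along the path O1-H1 and C3-H1 change together, and at the transition state, O1-H1 and C3-H1 are about equally far along. For the whole step, along the path the bonds change in one stage. Where does the saddle point lie between the two ends? On average the three forming and breaking bonds stand at 41% of their change in bond order at the transition state, and the transition state is central.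

Which direction of electron flow has the narrower orbital gap? In the calculation, the gap from the HOMO of partner B to the LUMO of partner A at B3LYP-D3(BJ)/def2-SVP, 5.8 eV, is smaller than the gap from the HOMO of partner A to the LUMO of partner B at B3LYP-D3(BJ)/def2-SVP, 6.7 eV. What happens to the charge on the two atoms of the alkyne and the acid that matter here? The reactant end has -0.26 e on C3 at the reactant end of the path and 0.32 e on S9. The saddle point has -0.37 e on C3 at the transition state and 0.61 e on S9.

That leaves the energy. What follows is electronic energy at ωB97M-V/def2-TZVP on geometries from B3LYP-D3(BJ)/def2-SVP in the gas phase, with each barrier counted from the complex of the two partners, wherever nothing else is named. The climb comes out as a barrier that comes to 18.0 kcal/mol in electronic energy above the complex of the two partners at ωB97M-V/def2-TZVP//B3LYP-D3(BJ)/def2-SVP in the gas phase. The step closes with a reaction energy of -22.4 kcal/mol in electronic energy between the minima at the two ends of the path at ωB97M-V/def2-TZVP//B3LYP-D3(BJ)/def2-SVP in the gas phase.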